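`C[Si:7](C)(C)[CH2:5][C:9](c1c(F)c(F)c(F)c(F)c1F)=[O:1]`

Look at the carbonyl carbon C9 of this ketone. On one side it carries a pentafluorophenyl group, a benzene ring with fluorine on all five free positions. On the other side it carries the methylene carbon C5, and C5 in turn carries Si7, the silicon of a trimethylsilyl group. The carbonyl oxygen O1 has C9 as its one neighbour. Here is the whole step with its labels: `C[Si:7](C)(C)[CH2:5][C:9](c1c(F)c(F)c(F)c(F)c1F)=[O:1]>>C[Si:7](C)(C)[O:1][C:9](c1c(F)c(F)c(F)c(F)c1F)=[CH2:5]`.

Now go through the two sides atom by atom. What does Si7 hold on the left? Three methyl groups and C5. And on the right? The same three methyl groups and O1. So the trimethylsilyl group has changed partners: it starts on carbon and ends on oxygen. What about the two atoms in between? C5 starts as a methylene carbon with two hydrogens and a single bond to C9, and it ends as the terminal carbon of a double bond to C9, still with those two hydrogens. O1 starts doubly bonded to C9 and ends singly bonded to C9, with Si7 as its second neighbour. The ketone has become a silyl enol ether.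

How many bonds are made and lost outright? One of each: a silicon-oxygen bond forms and a silicon-carbon bond breaks. The other two bonds change their order and stay in place, so the carbon skeleton remains whole. The fluorines, the methyl groups and the hydrogens all keep their places, and the pentafluorophenyl group stays on C9. There is one molecule on each side of the arrow, and no second partner takes part. How high is the barrier for this step?

No structure was relaxed in a solvent: each number there rests on single points at the gas-phase geometries and is set against the gas phase; energies are electronic, at B3LYP-D3(BJ)/def2-SVP, the barrier counted from the minimum at the reactant end of the path; 0.5 kcal/mol or less counts as about the same. For this step the calculation finds a barrier of 35.3 kcal/mol in the gas phase. Acetonitrile raises the barrier by 1.3 kcal/mol in the conductor-like model and raises it by 0.9 kcal/mol in SMD. Toluene raises the barrier by 0.7 kcal/mol in the conductor-like model and raises it by 0.5 kcal/mol in SMD: the second counts as about the same as in the gas phase. In the conductor-like model the barrier comes out 0.6 kcal/mol higher in acetonitrile than in toluene. Charges are IAO charges. The labelled atoms are the silicon Si7, the methylene carbon C5, the carbonyl carbon C9 and the carbonyl oxygen O1: Si7-O1 forms, Si7-C5 breaks, C5-C9 rises to a double bond and C9-O1 drops to a single bond. Signs aside, the labelled atoms bear about as much charge at the transition state as at the reactant end of the path. In every 100 steps computed alike whose labelled atoms bear about as much charge, signs aside, at the transition state, acetonitrile in the conductor-like model lowers the barrier in 46, raises it in 18 and leaves it about the same in 36: this step belongs to the 18 with the higher barrier; in SMD acetonitrile raises this step's barrier.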